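How high is the barrier of this rearrangement at different levels of theory, if the structures stay as they are?

Start with the drawing, before any energy. In `CC(C)(C)/[CH:2]=[CH:9]/[CH2:1][N+:8](C)(C)[O-:5]` the tert-butyl group sits on C2, and C2 is double-bonded to C9. C9 is joined to the methylene carbon C1, and C1 carries N8. N8 has a formal positive charge and bears two methyl groups and O5, which has the formal negative charge. In `CC(C)(C)[C@H:2]([CH:9]=[CH2:1])[O:5][N:8](C)C` O5 stands on C2 and is still bonded to N8, and the tert-butyl group stays on C2. So the C2-O5 bond forms, C1-N8 breaks, C9-C1 rises to a double bond and C2-C9 drops to a single bond.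

The saddle point of this step and the minima on both sides were optimised at B3LYP-D3(BJ)/def2-SVP in the gas phase. Every other level here is a single point on those structures. That leaves three questions. How high is the barrier at each level? What energy lies between the two sides? How far does each level stand from the geometry's own level?

Energies are given in electronic energy at B3LYP-D3(BJ)/def2-SVP in the gas phase, unless something else is named, and a barrier is counted from the reactant at its lowest located minimum. For the climb from `CC(C)(C)/C=C/C[N+](C)(C)[O-]` to the saddle point, the barrier in electronic energy above the reactant at its lowest located minimum in the gas phase, always with the saddle point and the minima on both sides as optimised at B3LYP-D3(BJ)/def2-SVP, comes to 9.6 kcal/mol at B3LYP-D3(BJ)/def2-SVP, 13.6 kcal/mol at B3LYP/6-31G(d), 11.7 kcal/mol at B3LYP/def2-SVP, 13.6 kcal/mol at B3LYP-D3(BJ)/def2-TZVP, 21.8 kcal/mol at M06-2X/6-311+G(d,p) and 22.4 kcal/mol at M06-2X/def2-TZVP.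

Now the two sides of the step. Between `CC(C)(C)/C=C/C[N+](C)(C)[O-]` and `C=C[C@H](ON(C)C)C(C)(C)C` lies a reaction energy of -16.0 kcal/mol in electronic energy between the separate, relaxed molecules of the two sides at B3LYP-D3(BJ)/def2-SVP in the gas phase. Beside it stand a reaction energy of -14.6 kcal/mol in electronic energy between the separate, relaxed molecules of the two sides at B3LYP/6-31G(d)//B3LYP-D3(BJ)/def2-SVP in the gas phase and a reaction energy of -16.0 kcal/mol in electronic energy between the separate, relaxed molecules of the two sides at B3LYP/def2-SVP//B3LYP-D3(BJ)/def2-SVP in the gas phase. Next comes a reaction energy of -10.7 kcal/mol in electronic energy between the separate, relaxed molecules of the two sides at B3LYP-D3(BJ)/def2-TZVP//B3LYP-D3(BJ)/def2-SVP in the gas phase. The remaining pair is a reaction energy of -11.5 kcal/mol in electronic energy between the separate, relaxed molecules of the two sides at M06-2X/6-311+G(d,p)//B3LYP-D3(BJ)/def2-SVP in the gas phase and a reaction energy of -11.1 kcal/mol in electronic energy between the separate, relaxed molecules of the two sides at M06-2X/def2-TZVP//B3LYP-D3(BJ)/def2-SVP in the gas phase.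

Back to the barrier, with each level set beside the geometry's own, in the same order as before. To begin, set against B3LYP-D3(BJ)/def2-SVP, B3LYP/6-31G(d)//B3LYP-D3(BJ)/def2-SVP raises the barrier, counted from the reactant at its lowest located minimum, by 4.0 kcal/mol, both in electronic energy in the gas phase. Next, set against B3LYP-D3(BJ)/def2-SVP, B3LYP/def2-SVP//B3LYP-D3(BJ)/def2-SVP raises the barrier, counted from the reactant at its lowest located minimum, by 2.0 kcal/mol, both in electronic energy in the gas phase. Then, with the basis set changed, set against B3LYP-D3(BJ)/def2-SVP, B3LYP-D3(BJ)/def2-TZVP//B3LYP-D3(BJ)/def2-SVP raises the barrier, counted from the reactant at its lowest located minimum, by 4.0 kcal/mol, both in electronic energy in the gas phase. Turning to the remaining two levels, set against B3LYP-D3(BJ)/def2-SVP, M06-2X/6-311+G(d,p)//B3LYP-D3(BJ)/def2-SVP raises the barrier, counted from the reactant at its lowest located minimum, by 12.2 kcal/mol, both in electronic energy in the gas phase. To end, set against B3LYP-D3(BJ)/def2-SVP, M06-2X/def2-TZVP//B3LYP-D3(BJ)/def2-SVP raises the barrier, counted from the reactant at its lowest located minimum, by 12.8 kcal/mol, both in electronic energy in the gas phase.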